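In the reactant `COC(=O)[CH2:8][CH2:9][S@:5](C)=[O:7]`, C8 carries the ester carbonyl group and H8, and its neighbour C9 carries the sulfinyl sulfur S5, on which stand a methyl group and the oxygen O7. The whole step is drawn as `COC(=O)[CH2:8][CH2:9][S@:5](C)=[O:7]>>COC(=O)[CH:8]=[CH2:9].C[S:5][OH:7]`. As drawn, from left to right, this step is a sulfoxide syn elimination. On the right stand two molecules. One is methyl acrylate, `COC(=O)[CH:8]=[CH2:9]`, in which the ester group sits on C8 and C9 is a methylene end. The other is methanesulfenic acid, `C[S:5][OH:7]`, in which O7 bears the former H8. Two bonds of the reactant are gone: H8-C8 breaks, and C9-S5 breaks. One bond is new: H8-O7 forms. C8-C9 rises to a double bond. The sulfur-oxygen bond, drawn double on the left, is drawn single on the right. S5 is a stereocentre as drawn on the left and carries no such mark on the right. Throughout this class one molecule becomes two; a single level serves throughout, B3LYP-D3(BJ)/def2-SVP in the gas phase, for geometries and harmonic frequencies too; both reaction energies are taken between the separate, relaxed molecules of the two sides, the reactant side's energy being taken off the product side's; free energies are for ideal gases at 298.15 K, each species at 1 atm. A correction of -14.5 kcal/mol leads from this step's reaction energy of 12.7 kcal/mol in electronic energy to -1.8 kcal/mol in free energy. The entropy term alone comes to -12.5 kcal/mol: two molecules move and turn freely where one did, and what was vibration is now free motion; the rest of the correction, -2.0 kcal/mol, is zero-point energy and thermal enthalpy. Leaving the class aside and counting all 8,144 computed steps in which one molecule becomes two, none larger than 24 non-hydrogen atoms, the middle one of the corrections is -15.1 kcal/mol; four in five stay between -17.1 kcal/mol and -13.3 kcal/mol; where no class is known, take 15.1 kcal/mol off the electronic reaction energy and keep a margin of 2.0 kcal/mol. The margin is too narrow for some kinds of splitting, though, which take off about 18 kcal/mol. The 93 steps counted for this class have their median correction at -15.5 kcal/mol, and four in five of the corrections lie between -17.1 kcal/mol and -14.4 kcal/mol; this step lies inside that range. On a further step of the class the estimate of the reaction energy in free energy is its electronic reaction energy less 15.5 kcal/mol, give or take 1.6 kcal/mol (how far that range reaches from its median); a margin here is on the correction alone, not on the reaction energy's own accuracy. For this step the count of molecules alone leads to -2.4 kcal/mol, the calculation to -1.8 kcal/mol: a gap of 0.6 kcal/mol, inside the count's margin of 2.0 kcal/mol. The class's rule, worked likewise: 12.7 kcal/mol less 15.5 kcal/mol gives -2.8 kcal/mol, 1.0 kcal/mol from the computed -1.8 kcal/mol, inside the class's margin of 1.6 kcal/mol; here the coarser rule comes nearer. Oxidised sulfur needs a larger basis than def2-SVP. B3LYP-D3(BJ)/def2-SVP puts this step's electronic reaction energy too low: on the same geometries ωB97M-V/def2-TZVP gives +18.7 kcal/mol. In free energy that makes +4.2 kcal/mol, which is uphill, not downhill.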